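`C[N-:1][N+:7]#[C:5]C(F)(F)F.C/[CH:3]=[CH:6]/CO`

The reacting atoms N1, N7, C5, C3 and C6 form a ring of five atoms in `C[N-:1][N+:7]#[C:5]C(F)(F)F.C/[CH:3]=[CH:6]/CO>>C[N:1]1[N:7]=[C:5](C(F)(F)F)[C@H:3](C)[C@H:6]1CO`. The step drawn here, read from left to right, is a 1,3-dipolar cycloaddition of a nitrile imine to an alkene. On the left stand two separate molecules. The nitrile imine is a chain of three heavy atoms, N1, N7 and C5, with a negative formal charge on N1 and a positive formal charge on N7, and C5-N7 is drawn as a triple bond. A methyl group sits on N1 and a trifluoromethyl group on C5. The alkene is a chain of four carbon atoms with an alcohol at one end, and its double bond C3-C6 is drawn trans. C3 bears a methyl group, and C6 bears a hydroxymethyl group. On the right stands one molecule, a pyrazoline. C5-C3 forms between the carbon end of the nitrile imine and the methyl-bearing alkene carbon. N1-C6 forms between the nitrogen end and the carbon that bears the hydroxymethyl group. C5-N7 drops to a double bond, and C3-C6 drops to a single bond. The product as drawn carries no formal charge on N1 or N7. C3 and C6 are stereocentres in the product, each with a defined configuration and each bearing one hydrogen. For both reaction energies the reactant side's energy is taken off the product side's: a difference between the separate, relaxed molecules of the two sides; the level is B3LYP-D3(BJ)/def2-SVP in the gas phase, for geometries and harmonic frequencies too; throughout this class two molecules become one; 298.15 K, every species an ideal gas at 1 atm. A correction of +21.3 kcal/mol leads from this step's reaction energy of -73.9 kcal/mol in electronic energy to -52.6 kcal/mol in free energy. By itself the entropy term is +17.7 kcal/mol: of two molecules' translation and rotation only one molecule's is left in the product; the remaining +3.6 kcal/mol of the correction comes from zero-point energy and thermal enthalpy. Taking every class together, over 22,021 computed steps in which two molecules become one, none larger than 28 non-hydrogen atoms, the median of the corrections is +18.1 kcal/mol and four in five fall between +16.1 kcal/mol and +19.7 kcal/mol; so a step of no known class is estimated by its electronic reaction energy plus 18.1 kcal/mol, with 2.0 kcal/mol as the margin. The margin is too narrow for some kinds of joining, though, whose correction is only about 15 kcal/mol. Within the class, over 324 counted steps, the correction has its median at +19.0 kcal/mol; +18.1 kcal/mol to +20.4 kcal/mol holds four of five; the step told here stands over that range. For a further step of the class: add 19.0 kcal/mol to its electronic reaction energy to obtain the one in free energy; margin 1.4 kcal/mol, as far as that range reaches from the median; such a margin covers the correction alone and says nothing of how accurate either reaction energy is. On this step, by the count of molecules alone, -73.9 kcal/mol plus 18.1 kcal/mol gives -55.8 kcal/mol, 3.2 kcal/mol from the computed -52.6 kcal/mol: outside the count's margin of 2.0 kcal/mol. The class's rule on this step: -73.9 kcal/mol plus 19.0 kcal/mol gives -54.9 kcal/mol, 2.3 kcal/mol from the computed -52.6 kcal/mol, outside the class's margin of 1.4 kcal/mol; on this step the class's rule is the closer of the two.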